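The forecaster thought of a ring at the sight of these structures. Drawn out, the step is `C=C[N:10]=[CH2:11].[OH:7][CH2:2][CH2:8][CH3:6]>>[O:7]=[CH2:2].[CH2:6]=[CH2:8].C=C[NH:10][CH3:11]`. Partner A is `[CH3:6][CH2:8][CH2:2][OH:7]`, which bears H6, C2, H7, C6, O7 and C8, and partner B is `C=C[N:10]=[CH2:11]`, which bears N10 and C11. Two molecules enter and three leave. Read off the drawing, C2 and O7 end up in `[CH2:2]=[O:7]`, C6 and C8 end up in `[CH2:6]=[CH2:8]`, and H6 and H7 end up on partner B, which leaves as `C=CNC`.

Which bonds are involved? Three bonds break: C6-H6, C2-C8 and O7-H7. Two bonds form: H6-C11 and H7-N10. C8-C6 and C2-O7 each rise to a double bond, and C11-N10 drops to a single bond. The reacting atoms form a ring of eight atoms at the transition state.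

What should such a step cost? The forecaster pictured one cyclic transfer with H6 moving as a hydride-like partner and H7 as a proton. The forecaster reasoned that the alcohol and its carbon-hydrogen bond at C6 should offer no special weakening. The forecaster judged that breaking the three single bonds should be costly even with the new bonds as an offset. The forecaster concluded that these costs should settle the height of the barrier.

Where on the path should the saddle point lie? The forecaster inferred from a count of the bonds that the step should be close to thermoneutral or somewhat endothermic, and that the saddle point should therefore sit on the late side.

Which lengths should stand out? The forecaster expected C6-H6 to be appreciably stretched. The forecaster reasoned that H7-N10 should already be fairly short since the proton transfer to the basic nitrogen should run ahead of the hydride-like transfer.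

Now the height of the climb. The level is ωB97M-V/def2-TZVP//B3LYP-D3(BJ)/def2-SVP in the gas phase and the energies are given in electronic energy, unless something else is named; a barrier is counted from the complex of the two partners. Bending the two partners into shape costs energy, and the electronic distortion energy of partner B at B3LYP-D3(BJ)/def2-SVP in the gas phase, 23.8 kcal/mol, is smaller than that of partner A, 125.8 kcal/mol. Against that cost stands the attraction between them, and the 125.8 kcal/mol of electronic energy to distort partner A, the 23.8 kcal/mol of electronic energy to distort partner B and the electronic interaction energy of -94.0 kcal/mol between them add up to the barrier of 55.6 kcal/mol in electronic energy above the separated molecules at B3LYP-D3(BJ)/def2-SVP in the gas phase. The calculation arrives at a barrier of 76.8 kcal/mol in electronic energy above the complex of the two partners at ωB97M-V/def2-TZVP//B3LYP-D3(BJ)/def2-SVP in the gas phase. The blind forecast of 46.0 kcal/mol for the barrier in electronic energy above the complex of the two partners at ωB97M-V/def2-TZVP//B3LYP-D3(BJ)/def2-SVP in the gas phase came out 30.8 kcal/mol too low. The step as a whole carries a reaction energy in electronic energy between the minima at the two ends of the path at ωB97M-V/def2-TZVP//B3LYP-D3(BJ)/def2-SVP in the gas phase that comes to 20.6 kcal/mol.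

What passes between the partners on the way up? The charges are IAO charges and the bond orders are of Wiberg's kind, in the IAO basis, at B3LYP-D3(BJ)/def2-SVP. The orbitals offer two routes: the gap from the HOMO of partner B to the LUMO of partner A at B3LYP-D3(BJ)/def2-SVP, 7.7 eV, is larger than the gap from the HOMO of partner A to the LUMO of partner B at B3LYP-D3(BJ)/def2-SVP, 6.2 eV. On the charges, partner A has given up 0.10 e of charge at the transition state, and partner B has taken up 0.10 e of charge at the transition state.

What do the two migrating hydrogens look like in the optimised structure? The nitrogen end comes with H7-N10 at 1.06 Å at the transition state. The forecast of 1.25 Å for H7-N10 came out 0.19 Å too long. On partner A, the other hydrogen goes from C6-H6 at 1.10 Å at the reactant end of the path to C6-H6 at 1.44 Å at the transition state. The forecast of 1.38 Å for C6-H6 came out 0.06 Å too short, which counts as a hit. At the receiving carbon, the calculation shows H6-C11 at 1.27 Å. For the remaining two bonds the optimised structure has O7-H7 at 1.63 Å and C2-C8 at 1.78 Å.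

How far has each bond come? The three bonds of changing multiplicity show a bond order of 1.27 for C8-C6, a bond order of 1.36 for C2-O7 and a bond order of 1.20 for C11-N10. On the hydrogen that starts at oxygen, O7-H7 stands at 86% of its change in bond order, and H7-N10 stands at 84% of its change in bond order. For the other hydrogen, C6-H6 stands at 62% of its change in bond order, and H6-C11 stands at 61% of its change in bond order. In the carbon chain, C2-C8 stands at 35% of its change in bond order. Along the path O7-H7 changes before C2-C8. The path runs in one stage, with a synchronicity of 0.85 at the transition state. On average the several forming and breaking bonds stand at 66% of their change in bond order at the transition state. The blind forecast that the transition state would be late holds: the saddle point is late.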